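`C[Si](C)(C)[C@@H:8]1[C:5](=O)[CH:7]=[C:9]1c1ccncc1`

How does this four-membered ring come apart, and how high is the climb on the way?

Let us read the drawing before any number. C8 carries the trimethylsilyl group and one hydrogen, C9 carries the pyridine ring, C7 carries one hydrogen, and C5 carries the carbonyl oxygen. The step as drawn is `C[Si](C)(C)[C@@H:8]1[C:5](=O)[CH:7]=[C:9]1c1ccncc1>>C[Si](C)(C)/[CH:8]=[C:9](\c1ccncc1)[CH:7]=[C:5]=O`. The reactant holds a four-membered ring. Its members run C5, C7, C9, C8 and back to C5, with a double bond between C7 and C9. On the right the ring is gone. C5-C8 breaks. C5-C7 rises to a double bond, C9-C8 rises to a double bond, and C7-C9 drops to a single bond. C5 now holds its oxygen and C7 by two double bonds.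

As drawn, from left to right, this step is an electrocyclic ring opening of a cyclobutenone to a vinylketene.

Now for what one might guess from the drawing alone. The forecaster reasoned that the whole change should run as one concerted conrotatory motion through a single transition state with no intermediate. The forecaster expected the trimethylsilyl group on C8 to trim the barrier below that of the bare parent ring. It thought the pyridine ring on C9 should help the transition state a little through delocalisation. The forecaster expected a central transition state with C5-C8 stretched and the conrotation of the silyl group incomplete.

Now the path itself. Energies are given in electronic energy at B3LYP-D3(BJ)/def2-SVP in the gas phase, unless something else is named, and a barrier is counted from the minimum at the reactant end of the path. Bond orders are Wiberg bond orders in the IAO basis. Keep your eye on C5-C8, the bond that breaks. Look at it here: 3% into the stretch of the path in which the bonds change, the electronic energy at B3LYP-D3(BJ)/def2-SVP in the gas phase stands at 10.5 kcal/mol above the minimum at the reactant end of the path; C5-C8 is 1.65 Å long (bond order 0.87).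

Where does the transition state lie? The transition state lies at 57% of the stretch of the path in which the bonds change. The same bond at that place: 57% into the stretch of the path in which the bonds change, the electronic energy at B3LYP-D3(BJ)/def2-SVP in the gas phase stands at 24.9 kcal/mol above the minimum at the reactant end of the path; C5-C8 is 2.12 Å long (bond order 0.43). The point at 57% of that stretch is not the path's end: its energy stands 22.7 kcal/mol above the minimum at the product end of the path. The step as a whole comes out at a 2.2 kcal/mol reaction energy in electronic energy between the minima at the two ends of the path at B3LYP-D3(BJ)/def2-SVP in the gas phase.

How high is the climb to that transition state? The calculation gives a 27.8 kcal/mol barrier in electronic energy above the minimum at the reactant end of the path at ωB97M-V/def2-TZVP//B3LYP-D3(BJ)/def2-SVP in the gas phase. Beside it stands a 24.9 kcal/mol barrier in electronic energy above the minimum at the reactant end of the path at B3LYP-D3(BJ)/def2-SVP in the gas phase. On the height of the climb, the blind forecast of 26.0 kcal/mol for the barrier in electronic energy above the minimum at the reactant end of the path at B3LYP-D3(BJ)/def2-SVP in the gas phase lies 1.1 kcal/mol over the calculated value and counts as a hit. As for the position of the saddle, the blind forecast that the transition state would be central holds: judged by how far the bond change has come at the transition state, 57% (under 40% early, over 60% late), the transition state is central; the per cent of the stretch says where it lies on the way, which is another measure. The blind forecast that the path would run in one stage holds: the path runs in one stage.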